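Draw the two reactants side by side: the trifluoromethyl member is `C[N:1]([C:3](=[O:8])C(F)(F)F)[Si:7](C)(C)C` and the 3-pyridyl member is `C[N:1]([C:3](=[O:8])c1cccnc1)[Si:7](C)(C)C`. In each, N1 bears a methyl group and a trimethylsilyl group, with Si7 as the silicon, and C3 bears O8 as a carbonyl oxygen. The step as drawn for the first of them is `C[N:1]([C:3](C(F)(F)F)=[O:8])[Si:7](C)(C)C>>C/[N:1]=[C:3](\C(F)(F)F)[O:8][Si:7](C)(C)C`, and the 3-pyridyl member carries the same labels. The silicon moves from nitrogen to oxygen: Si7-O8 forms, Si7-N1 breaks, N1-C3 rises to a double bond and C3-O8 drops to a single bond. The one change is the group on C3. That atom is joined to both N1 and O8, so the varied group stands right next to the two atoms that hand over the silicon.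

The forecaster reasoned that the trifluoromethyl group would pull electron density away from C3 and O8 and leave O8 a poorer donor toward silicon. It also expected the nitrogen lone pair to be held more tightly, and it thought this would stiffen the reactant. The 3-pyridyl group was thought to be only mildly withdrawing, and the forecaster expected O8 to stay reasonably basic there. The forecaster concluded that the 3-pyridyl member would have the lower barrier, and it guessed a size for the gap between the two.

The level is ωB97M-V/def2-TZVP//B3LYP-D3(BJ)/def2-SVP in the gas phase and the energies are given in electronic energy, unless something else is named; a barrier is counted from the reactant at its lowest located minimum. The blind forecast that the 3-pyridyl member would have the lower barrier holds: the barrier in electronic energy above the reactant at its lowest located minimum at ωB97M-V/def2-TZVP//B3LYP-D3(BJ)/def2-SVP in the gas phase for the trifluoromethyl member, 18.9 kcal/mol, is higher than that for the 3-pyridyl member, 15.0 kcal/mol. From one member to the other, the barrier in electronic energy above the reactant at its lowest located minimum at ωB97M-V/def2-TZVP//B3LYP-D3(BJ)/def2-SVP in the gas phase of the trifluoromethyl member lies 3.9 kcal/mol above that of the 3-pyridyl member. For the size of that gap, the blind forecast of 2.0 kcal/mol for the gap by which the 3-pyridyl member would lie below the other, both barriers taken in electronic energy above the reactant at its lowest located minimum at ωB97M-V/def2-TZVP//B3LYP-D3(BJ)/def2-SVP in the gas phase, came out 1.9 kcal/mol too small, which counts as a hit.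

Now the transition states. By bond order is meant the Wiberg bond order in the IAO basis, at B3LYP-D3(BJ)/def2-SVP. How far has Si7-O8 come in each member, how far has Si7-N1 come, and how evenly do they change? The two members are about the same in the mean share of their change in bond order that the two forming and breaking bonds have made, the share of its change in bond order that Si7-O8 has made, the share of its change in bond order that Si7-N1 has made and the synchronicity, all at the transition state. Along the path, the transition state is central in both members.

The step ends at `C/[N:1]=[C:3](/[O:8][Si:7](C)(C)C)C(F)(F)F` for the trifluoromethyl member and at `C/[N:1]=[C:3](/[O:8][Si:7](C)(C)C)c1cccnc1` for the 3-pyridyl member, with Si7 now on O8. Setting these ends beside their reactants, the reaction energy in electronic energy between the separate, relaxed molecules of the two sides at ωB97M-V/def2-TZVP//B3LYP-D3(BJ)/def2-SVP in the gas phase for the 3-pyridyl member, 1.8 kcal/mol, and that for the trifluoromethyl member, 2.1 kcal/mol, are about the same. Last comes a second look at the barriers, where the barrier in electronic energy above the reactant at its lowest located minimum at B3LYP-D3(BJ)/def2-SVP in the gas phase for the 3-pyridyl member, 16.8 kcal/mol, is lower than that for the trifluoromethyl member, 20.8 kcal/mol.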